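In `C=CC[N:4]=[N+:1]=[N-:6]` an allyl group sits on N4, and the chain of three nitrogens runs from N4 through N1 to N6. N1 carries the formal positive charge, N6 carries the formal negative charge, and N6 bears no further group. In `[CH:5]#[C:2]C(OC)OC` a triple bond joins C2 and C5: C5 carries a hydrogen, and C2 carries a carbon with two methoxy groups and a hydrogen of its own.

The step as drawn is `C=CC[N:4]=[N+:1]=[N-:6].COC(OC)[C:2]#[CH:5]>>C=CC[n:4]1[n:1][n:6][c:2](C(OC)OC)[cH:5]1`. The step drawn here, read from left to right, is a 1,3-dipolar cycloaddition of an azide to an alkyne.

Two bonds form, N4-C5 and N6-C2. The nitrogen with the allyl group goes to the carbon with the hydrogen, and the nitrogen at the open end of the chain goes to C2, which carries the carbon with the two methoxy groups. The drawn product `C=CC[n:4]1[cH:5][c:2](C(OC)OC)[n:6][n:1]1` holds a ring of five atoms, made up of N4, N1, N6, C2 and C5, with the allyl group on N4, the hydrogen on C5 and the carbon with the methoxy groups on C2. Every group of the two starting molecules is still there in the product.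

Energies and bond orders carry the rest of the account. Here the level is B3LYP-D3(BJ)/def2-SVP in the gas phase, energies are told in electronic energy and a barrier is measured from the complex of the two partners, save where something else is named. Charges are IAO charges and bond orders are Wiberg bond orders in the IAO basis. The atoms to look at are N4 and C5, and N6 and C2. In the calculation, 4% into the stretch of the path in which the bonds change, the electronic energy at B3LYP-D3(BJ)/def2-SVP in the gas phase stands at 13.7 kcal/mol above the complex of the two partners; N4-C5 is 2.43 Å long (bond order 0.09), N6-C2 is 2.51 Å long (0.07).

Where does the transition state lie on this path? The transition state is reached at 31% of the stretch of the path in which the bonds change.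

How high does the energy stand at that point? The calculation gives a 19.2 kcal/mol barrier above the complex of the two partners, in electronic energy at B3LYP-D3(BJ)/def2-SVP in the gas phase. Beside it stands a 22.4 kcal/mol barrier above the complex of the two partners, in electronic energy at ωB97M-V/def2-TZVP//B3LYP-D3(BJ)/def2-SVP in the gas phase.

How far have the two new bonds come at the transition state? At the transition state the two forming bonds stand, on average, at 22% of their change in bond order; under 40% counts as early and over 60% as late, so it is early; the per cent of the stretch measures something else, the place on the way.

Do N4-C5 and N6-C2 change together, or does one of them come ahead of the other? Along the path N4-C5 and N6-C2 change together. N4-C5 has made half of its change by 54% of the stretch of the path in which the bonds change, and N6-C2 has made half of its change by 56% of that stretch. Along the path the bonds change in one stage.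

The atoms to look at once more are N4 and C5, and N6 and C2. On the computed path, 100% into the stretch of the path in which the bonds change, the electronic energy at B3LYP-D3(BJ)/def2-SVP in the gas phase stands at 52.1 kcal/mol below the complex of the two partners; N4-C5 is 1.42 Å long (bond order 1.21), N6-C2 is 1.40 Å long (1.26). The path goes on beyond the point at 100% of that stretch: the energy there is still 19.5 kcal/mol above the minimum at the product end of the path. The calculation finds a reaction energy that comes to -71.6 kcal/mol between the minima at the two ends of the path, in electronic energy at B3LYP-D3(BJ)/def2-SVP in the gas phase.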